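Student: How high is the barrier when the formyl group of `C[C:9](=[O:7])C[C@:8](C)(O)[CH:6]=O` moves from carbon to oxygen, and what does the transition state look like?

Tutor: Let us begin with a forecaster who saw only the drawn structures. The forecaster thought of a formyl group sliding from carbon to oxygen across the ketone, with nothing from outside expected to help. The forecaster reasoned that the groups around the reacting atoms would do little for the migration. It reasoned that the carbonyl pi bond at C9 would have to be used up before the ring bond could be worth anything. The forecaster judged that the product gives up a carbonyl pi bond and an ordinary carbon-carbon bond for an ester bond and a three-membered ring, so it expected the product to lie above the reactant. The forecaster concluded that the transition state should therefore be late. A migration joined to a ring closure in one motion should, the forecaster argued, cost a great deal of energy. For the geometry, the forecaster pictured an old bond to the formyl carbon that would already be stretched, and it expected the new ring bond to be the shorter of the two distances.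

Now read the structures yourself. The labelled reaction is `C[C:9](C[C@:8](C)(O)[CH:6]=O)=[O:7]>>C[C@@:9]1([O:7][CH:6]=O)C[C@:8]1(C)O`. In the reactant, C8 carries a methyl group, a hydroxyl group, the formyl carbon C6 and a methylene group that leads on to the ketone carbon C9. In the product `C[C@:8]1(O)C[C@@:9]1(C)[O:7][CH:6]=O`, C8, that methylene carbon and C9 make up a three-membered ring, and O7 links C9 to the formyl carbon as a formate ester. The bond C8-C9 forms, C6-O7 forms, and C8-C6 breaks. The bond C9-O7 drops to a single bond. The four reacting atoms C6, O7, C9 and C8 close a ring of four at the transition state.

We take the geometry at the saddle point next, starting with the ring bond. The optimised structure has C8-C9 at 1.99 Å at the transition state, against C8-C9 at 1.52 Å at the product end of the path. For this distance, the blind forecast of 1.95 Å for C8-C9 at the transition state is 0.04 Å shorter than the calculated value and counts as a hit. The bond to the departing formyl carbon starts with C8-C6 at 1.53 Å at the reactant end of the path, and the saddle point shows C8-C6 at 2.21 Å at the transition state. The forecast of 2.10 Å for C8-C6 is 0.11 Å shorter than the calculated value and counts as a hit. The third distance, between the formyl carbon and the ketone oxygen, comes out as C6-O7 at 1.77 Å.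

How far have the bonds come? A word on definitions: the charges are IAO charges and the bond orders are of Wiberg's kind, in the IAO basis. By that count, C8-C9 has made 36% of its change in bond order at the transition state, and C6-O7 has made 40% of its change in bond order. For the breaking bond, C8-C6 has made 68% of its change in bond order. Across them, on average the three forming and breaking bonds stand at 48% of their change in bond order. On the place of the saddle point along the path, the blind forecast that the transition state would be late does not hold: the saddle point is central.

That leaves your question about the height. The convention comes before the number: unless something else is named, an energy here is an electronic energy at B3LYP-D3(BJ)/def2-SVP in the gas phase, and a barrier is counted from the minimum at the reactant end of the path. The two ends of the path are separated by a 7.5 kcal/mol reaction energy in electronic energy between the minima at the two ends of the path at B3LYP-D3(BJ)/def2-SVP in the gas phase. The climb to the four-membered arrangement comes out as a 68.0 kcal/mol barrier in electronic energy above the minimum at the reactant end of the path at B3LYP-D3(BJ)/def2-SVP in the gas phase. As to the height, the blind forecast of 52.0 kcal/mol for the barrier in electronic energy above the minimum at the reactant end of the path at B3LYP-D3(BJ)/def2-SVP in the gas phase lies 16.0 kcal/mol under the calculated value.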